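What exactly is "the barrier" of this step, when one saddle point can be quoted as several numbers?

Begin with the drawing: `CC(C)Oc1cn[c:8]([O:3]/[CH:6]=[N:4]/C)nc1>>CC(C)Oc1cn[c:8]([N:4](C)[CH:6]=[O:3])nc1`. On the left, C8 is the ring carbon between the two ring nitrogens, and it carries O3. O3 is bonded to C6, which bears one hydrogen and is double-bonded to N4, and N4 carries a methyl group. An isopropoxy group sits on the ring, across from C8. On the right, N4 sits on C8, keeps its methyl group and carries C6, and C6 is double-bonded to O3. C8-N4 forms, C8-O3 breaks, O3-C6 rises to a double bond and C6-N4 drops to a single bond.

As drawn, from left to right, this step is a Chapman rearrangement.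

How high is the saddle point between these two ends? And how does that height depend on the kind of energy, the level and the medium?

For the first number, what follows is electronic energy at ωB97M-V/def2-TZVP on geometries from B3LYP-D3(BJ)/def2-SVP in the gas phase, with each barrier counted from the reactant at its lowest located minimum, wherever nothing else is named. The calculation finds a 39.2 kcal/mol barrier above the reactant at its lowest located minimum, in electronic energy at ωB97M-V/def2-TZVP//B3LYP-D3(BJ)/def2-SVP in the gas phase.

Now walk through the kinds of energy, starting from that bare electronic energy. Zero-point energy comes in next, with a 37.9 kcal/mol barrier above the reactant at its lowest located minimum, in electronic energy with zero-point energy at ωB97M-V/def2-TZVP//B3LYP-D3(BJ)/def2-SVP in the gas phase. Enthalpy is the next kind, with a 37.8 kcal/mol barrier above the reactant at its lowest located minimum, in enthalpy at ωB97M-V/def2-TZVP//B3LYP-D3(BJ)/def2-SVP in the gas phase.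

The free energy of activation is the difference in Gibbs free energy between the saddle point and the reactant, the quantity that enters the rate constant of a step. The harmonic treatment yields a 38.8 kcal/mol barrier above the reactant at its lowest located minimum, in free energy (harmonic, 1 atm) at ωB97M-V/def2-TZVP//B3LYP-D3(BJ)/def2-SVP in the gas phase. Treating the low modes after Grimme yields a 38.4 kcal/mol barrier above the reactant at its lowest located minimum, in free energy (low modes after Grimme, 1 atm) at ωB97M-V/def2-TZVP//B3LYP-D3(BJ)/def2-SVP in the gas phase. The standard state is the last item: the Grimme treatment has a 38.4 kcal/mol barrier above the reactant at its lowest located minimum, in free energy (low modes after Grimme, 1 M) at ωB97M-V/def2-TZVP//B3LYP-D3(BJ)/def2-SVP in the gas phase.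

Now hold the geometries and change the level. The barrier in electronic energy above the reactant at its lowest located minimum in the gas phase, always with the saddle point and the minima on both sides as optimised at B3LYP-D3(BJ)/def2-SVP, comes to 37.7 kcal/mol at B3LYP-D3(BJ)/def2-SVP, 38.2 kcal/mol at B3LYP-D3(BJ)/6-31G(d), 38.3 kcal/mol at B3LYP-D3(BJ)/def2-TZVP, 38.7 kcal/mol at ωB97X-D/def2-SVP and 39.2 kcal/mol at ωB97M-V/def2-TZVP. One level keeps the basis set of the geometries and swaps the functional. With B3LYP-D3(BJ)/def2-SVP as the reference, ωB97X-D/def2-SVP//B3LYP-D3(BJ)/def2-SVP moves the barrier, counted from the reactant at its lowest located minimum, by no more than 1.0 kcal/mol, in electronic energy in the gas phase: the two values count as about the same.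

Last comes the surrounding medium. The barrier, counted from the reactant at its lowest located minimum, falls by 1.4 kcal/mol on the way from the gas phase into the SMD (solvation model based on density) continuum model of acetonitrile, at B3LYP-D3(BJ)/def2-SVP, in electronic energy. A second solvent comes next. The barrier, counted from the reactant at its lowest located minimum, falls by 1.2 kcal/mol on the way from the gas phase into the SMD (solvation model based on density) continuum model of toluene, at B3LYP-D3(BJ)/def2-SVP, in electronic energy.

Where does the step lead? The path shows a -19.5 kcal/mol reaction energy between the minima at the two ends of the path, in electronic energy at B3LYP-D3(BJ)/def2-SVP in the gas phase. The step has a -16.0 kcal/mol reaction energy between the minima at the two ends of the path, in electronic energy at ωB97M-V/def2-TZVP//B3LYP-D3(BJ)/def2-SVP in the gas phase.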